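`OC[c:9]1nc[cH:8][n:1][n:6]1.Fc1ccc(C[C:3]#[CH:2])cc1`

Let us put the bonds on the board. C9-C3 and C8-C2 have to form, and C9-N6 and N1-C8 have to break. We write the step out with its reacting atoms labelled: `OC[c:9]1nc[cH:8][n:1][n:6]1.Fc1ccc(C[C:3]#[CH:2])cc1>>OC[c:9]1nc[cH:8][cH:2][c:3]1Cc1ccc(F)cc1.[N:1]#[N:6]`

Take the left side atom by atom. One partner, `OC[c:9]1nc[cH:8][n:1][n:6]1`, is a six-membered ring of three nitrogens and three carbons. C9 carries the hydroxymethyl group and is bonded to N6, N6 is bonded to N1, and N1 is bonded to C8. Around the ring the other way, C9 and C8 are linked through the remaining nitrogen and the remaining carbon. The other partner, `Fc1ccc(C[C:3]#[CH:2])cc1`, is a terminal alkyne: C2 carries a hydrogen, and C3 carries the methylene group that links it to the fluorophenyl ring. On the right, `OC[c:9]1nc[cH:8][cH:2][c:3]1Cc1ccc(F)cc1` has a new six-membered ring with one nitrogen, in which C3 is joined to C9 and C2 is joined to C8. The hydroxymethyl group on C9 and the fluorobenzyl group on C3 now stand on neighbouring ring atoms, and N1 and N6 leave as `[N:1]#[N:6]`.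

The step drawn here, read from left to right, is a Diels-Alder reaction of a triazine or pyridazine with an alkyne in which dinitrogen leaves in the same kinetic step. From the saddle point the path followed at this level leads down to the aromatic ring and dinitrogen; at the bicyclic adduct's geometry, far below the saddle point, it crosses a nearly flat shelf, falling only a little, without stopping at a minimum: on this path cycloaddition and loss of dinitrogen are one step.

Three things stand open on the board: how high the path climbs, where its transition state lies, and in what order the four bonds change. We agree on terms. For the energies, energies are given in electronic energy at B3LYP-D3(BJ)/def2-SVP in the gas phase and a barrier is counted from the complex of the two partners, unless something else is named. For the bonds, by bond order is meant the Wiberg bond order in the IAO basis.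

How high does the path climb? In the calculation the climb comes out as a barrier of 26.4 kcal/mol at B3LYP-D3(BJ)/def2-SVP in the gas phase, in electronic energy, above the complex of the two partners. Beside it stands a barrier of 29.1 kcal/mol at ωB97M-V/def2-TZVP//B3LYP-D3(BJ)/def2-SVP in the gas phase, in electronic energy, above the complex of the two partners.

Where on the path does the transition state lie? The transition state comes at 17% of the stretch of the path in which the bonds change. And how far have C9-C3, C8-C2, C9-N6 and N1-C8 come at that point? The four forming and breaking bonds have made 20% of their change in bond order at the transition state, on average: by that measure (under 40% early, over 60% late) it is early; where it lies on the way, in per cent of the stretch, is another measure. The path runs in two stages through a single transition state, with no minimum between them.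

Now we turn to C9 and C8, the two ring carbons that bond to C3 and C2: 25% into the stretch of the path in which the bonds change, the electronic energy at B3LYP-D3(BJ)/def2-SVP in the gas phase stands at 22.1 kcal/mol above the complex of the two partners; C9-C3 is 2.18 Å long (bond order 0.46), C8-C2 is 1.88 Å long (0.64), C9-N6 is 1.40 Å long (1.14), N1-C8 is 1.42 Å long (1.12).

Do the new bonds at C3 and C2 and the old bonds at N6 and N1 change together, or one after the other? Along the path C9-N6 lags behind C8-C2, and along the path C9-C3 changes before N1-C8. Along the path N1-C8 and C9-N6 change together.

Our attention moves to N6 and N1 and their links to C9 and C8: 75% into the stretch of the path in which the bonds change, the electronic energy at B3LYP-D3(BJ)/def2-SVP in the gas phase stands at 28.2 kcal/mol below the complex of the two partners; C9-C3 is 1.47 Å long (bond order 1.11), C8-C2 is 1.45 Å long (1.18), C9-N6 is 1.86 Å long (0.46), N1-C8 is 1.87 Å long (0.47).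

The point at 75% of that stretch is not the path's end: its energy stands 63.2 kcal/mol above the minimum at the product end of the path. The calculation gives a -91.4 kcal/mol reaction energy at B3LYP-D3(BJ)/def2-SVP in the gas phase, in electronic energy, between the minima at the two ends of the path.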